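Trust the drawing and nothing else yet: `OC[C:5](COC/[CH:6]=[CH:7]/[CH:2]=[CH2:3])=[CH2:1]>>OC[C@@:5]12COC[C@@H:6]1[CH:7]=[CH:2][CH2:3][CH2:1]2`. C5 carries a hydroxymethyl group and a methylene that leads through the ether oxygen and a second methylene to C6. C5 is also doubly bonded to C1, a methylene end. C6 bears one hydrogen and is doubly bonded to C7; C2 is doubly bonded to C3, the other methylene end, and a single bond C2-C7 joins the two double bonds. Two bonds form, C3-C1 and C6-C5. C2-C7 rises to a double bond, while C3-C2, C7-C6 and C1-C5 each drop to a single bond. The product as drawn holds a five-membered ring with the ether oxygen in it, fused to a six-membered ring. As drawn, from left to right, this step is an intramolecular Diels-Alder reaction.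

From these structures the forecaster reasoned that the short tether would hold C6 close to C5. It expected C6-C5 to change before C3-C1, since two free methylene ends should lie further apart. With no withdrawing group on the alkene and no strong bias, the transition state should be central. The forecaster reasoned that both bonds would form in one event, so the path should run in one stage. The forecaster reasoned that an unactivated alkene with two substituents on C5 would add to the cost of the barrier.

Two conventions come in here. Energies are given in electronic energy at B3LYP-D3(BJ)/def2-SVP in the gas phase and a barrier is counted from the minimum at the reactant end of the path, unless something else is named. Charges are IAO charges and bond orders are Wiberg bond orders in the IAO basis.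

How far apart do C3 and C1, and C6 and C5, stand at the start of the stretch? Once 2% of the stretch of the path in which the bonds change lies behind, the electronic energy at B3LYP-D3(BJ)/def2-SVP in the gas phase has come to 8.9 kcal/mol above the minimum at the reactant end of the path; C3-C1 measures 2.69 Å (bond order 0.07), C6-C5 measures 2.69 Å (0.05).

Where does the saddle point lie? 44% of the stretch of the path in which the bonds change lies before the transition state.

How high is it? The calculation arrives at a barrier that comes to 22.9 kcal/mol in electronic energy above the minimum at the reactant end of the path at ωB97M-V/def2-TZVP//B3LYP-D3(BJ)/def2-SVP in the gas phase. Beside it stands a barrier that comes to 18.3 kcal/mol in electronic energy above the minimum at the reactant end of the path at B3LYP-D3(BJ)/def2-SVP in the gas phase. The blind forecast of 27.0 kcal/mol for the barrier in electronic energy above the minimum at the reactant end of the path at B3LYP-D3(BJ)/def2-SVP in the gas phase came out 8.7 kcal/mol too high.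

How far have the forming bonds come at the transition state? The blind forecast that the transition state would be central does not hold: at the transition state the two forming bonds stand, on average, at 35% of their change in bond order; under 40% counts as early and over 60% as late, so it is early; the per cent of the stretch measures something else, the place on the way.

At what point of the stretch has each forming bond gone through its midpoint? C3-C1 has made half of its change by 49% of the stretch of the path in which the bonds change, and C6-C5 has made half of its change by 57% of that stretch. Do the two bonds change one after the other, then? The blind forecast that C6-C5 would change before C3-C1 along the path has the numbers leaning against it: they put C3-C1 ahead, though not by enough on every measure for a firm call.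

And how many stages does the path have? The forecast that the path would run in one stage holds: the path runs in one stage.

What do C3-C1 and C6-C5 measure on the far side of the saddle point? Once 96% of the stretch of the path in which the bonds change lies behind, the electronic energy at B3LYP-D3(BJ)/def2-SVP in the gas phase has come to 21.2 kcal/mol below the minimum at the reactant end of the path; C3-C1 measures 1.59 Å (bond order 0.97), C6-C5 measures 1.80 Å (0.86).

The path goes on beyond the point at 96% of that stretch: the energy there is still 15.0 kcal/mol above the minimum at the product end of the path. The calculation finds a -36.2 kcal/mol reaction energy in electronic energy between the minima at the two ends of the path at B3LYP-D3(BJ)/def2-SVP in the gas phase.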